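Two bonds have to be made in `COc1cccc([C:2]#[N+:3][O-:6])c1.C[C:7]#[CH:9]>>COc1cccc(-[c:2]2[n:3][o:6][c:7](C)[cH:9]2)c1`, C2-C9 and O6-C7, and no bond is drawn as broken. What does that ask of the atoms? C2 carries the aryl ring and is joined to N3, which is joined to O6. C7 bears the methyl group, and C9 is the alkyne carbon that bears the hydrogen. C2-N3 and C9-C7 are drawn as triple bonds on the left and as ring bonds on the right, and N3-O6 becomes a link of the new five-membered ring.

The step drawn here, read from left to right, is a 1,3-dipolar cycloaddition of a nitrile oxide to an alkyne.

Before trusting any figure, a sceptic asks what exactly was calculated. The saddle point, where the reacting atoms form a ring of five atoms, and the minima on both sides were optimised at B3LYP-D3(BJ)/def2-SVP. Every other level here is a single point on those structures. Two questions stay open. How high is this saddle point at the level that located it? What do the other levels make of the same structures?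

What follows is electronic energy at B3LYP-D3(BJ)/def2-SVP in the gas phase, with each barrier counted from the separated molecules, wherever nothing else is named. For the saddle point, the calculation gives a barrier of 10.6 kcal/mol at B3LYP-D3(BJ)/def2-SVP in the gas phase, in electronic energy, above the separated molecules. Across the whole step it has a reaction energy of -82.0 kcal/mol at B3LYP-D3(BJ)/def2-SVP in the gas phase, in electronic energy, between the separate, relaxed molecules of the two sides.

Is that barrier tied to the basis set? The next level differs in its basis set alone, and it yields a barrier of 8.6 kcal/mol at B3LYP-D3(BJ)/6-31G(d)//B3LYP-D3(BJ)/def2-SVP in the gas phase, in electronic energy, above the separated molecules. In electronic energy in the gas phase, the change from B3LYP-D3(BJ)/def2-SVP to B3LYP-D3(BJ)/6-31G(d)//B3LYP-D3(BJ)/def2-SVP lowers the barrier, counted from the separated molecules, by 2.0 kcal/mol. For the two sides of the step, the same single points give a reaction energy of -85.7 kcal/mol at B3LYP-D3(BJ)/6-31G(d)//B3LYP-D3(BJ)/def2-SVP in the gas phase, in electronic energy, between the separate, relaxed molecules of the two sides.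

What remains to be asked of a level with a different functional and a different basis set? Its single point on the saddle point yields a barrier of 12.7 kcal/mol at PBE0-D3(BJ)/def2-TZVP//B3LYP-D3(BJ)/def2-SVP in the gas phase, in electronic energy, above the separated molecules. In electronic energy in the gas phase, the change from B3LYP-D3(BJ)/def2-SVP to PBE0-D3(BJ)/def2-TZVP//B3LYP-D3(BJ)/def2-SVP raises the barrier, counted from the separated molecules, by 2.1 kcal/mol. For the two sides of the step, the calculation arrives at a reaction energy of -85.7 kcal/mol at PBE0-D3(BJ)/def2-TZVP//B3LYP-D3(BJ)/def2-SVP in the gas phase, in electronic energy, between the separate, relaxed molecules of the two sides.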